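Start at the reactant end of the path, where no bond has started to change. The whole step as drawn, reacting atoms labelled: `N#Cc1ccc(C[CH:3]=[O+:4][BH3-:7])cc1>>N#Cc1ccc(C[CH2:3][O:4][BH2:7])cc1`. As drawn, from left to right, this step is a hydride shift from boron to carbon in the Lewis adduct of a borane and a carbonyl compound.

Note to self: go through the reactant atom by atom. It is a single molecule, an aldehyde with a borane attached at its oxygen. That oxygen is O4. O4 is joined to C3 by a double bond and to B7 by a single bond. As drawn, O4 carries a formal positive charge and B7 a formal negative charge. B7 holds three hydrogens. H7 is the one that moves, and the other two stay on boron through the step. C3 holds one hydrogen of its own, plus a methylene group. That methylene links C3 to a benzene ring, and the ring has a cyano group para to the methylene. So the groups at the reacting atoms are simple: hydrogens on B7, and on C3 a hydrogen and the methylene that carries the cyanophenyl group. O4 has nothing on it beyond C3 and B7.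

Now the product, also a single molecule with the same atoms. C3 holds the former H7, its original hydrogen, the methylene and O4. O4 stands between C3 and B7, with a single bond to each and no formal charge. B7 holds two hydrogens and O4, and it has no formal charge either. The ring and the cyano group are drawn identically on both sides of the arrow.

Then the bond changes, one at a time. H7-C3 forms. B7-H7 breaks. In the same step C3-O4 drops to a single bond. B7-O4 is drawn as a single bond at both ends of the path. C3 and B7 are not bonded to each other on either side; each is bonded to O4, so H7 travels between two atoms that share O4 as a neighbour. Quick count to check it: boron goes from three hydrogens to two, and C3 goes from one hydrogen to two.

How far a bond has come means the share that it has made of its change in Wiberg bond order between the path's two ends; energies are electronic, at B3LYP-D3(BJ)/def2-SVP, in the gas phase, counted from the minimum at the reactant end of the path. The barrier comes to 15.0 kcal/mol, the reaction energy to -39.5 kcal/mol. The saddle point has H7-C3 at 2.12 Å (bond order 0.05) and B7-H7 at 1.24 Å (bond order 0.89). On the mean the two forming and breaking bonds have come 5% of their way at the saddle point; the 85 steps of its class computed alike show a median of 10%, eight of ten between 4% and 14%: this step lies at the lower edge of that span, within a point of its end. Of these steps the half with a reaction energy of -37.5 kcal/mol or under has its saddle points at a median of 12%, the other half at 10%: 2 points apart, the more downhill half the further along, but step by step the tie is weak (a correlation of -0.16 between reaction energy and progress; short of -0.50): in this class the two halves do not part clearly; this step is of the more downhill half. Its class beside two others computed alike, in the order of their median reaction energies; each gives that median and the median of how far the bonds have come at the saddle points: this step's class, 85 steps: -37.5 kcal/mol, 10%; a 1,3-shift of boron from carbon to oxygen in an alpha-boryl ketone, 32 steps: -14.0 kcal/mol, 52%; a 1,3-borotropic shift of an allylboron compound, 52 steps: +5.4 kcal/mol, 54%. On a next step of this step's class allow for 6 points to either side of the class's median: eight of ten or more of its steps lie within that.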